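`C[C@@H:4]1[S:6][CH:7]=[C:9]1[N+](=O)[O-]>>C/[CH:4]=[C:9](\[N+](=O)[O-])[CH:7]=[S:6]`

`C[C@H:4]1[S:6][CH:7]=[C:9]1c1ccco1>>C/[CH:4]=[C:9](\c1ccco1)[CH:7]=[S:6]`

As drawn, from left to right, either reaction is a four-electron ring opening of a 2H-thiete.

Both reactions start from the same four-membered ring, which holds one sulfur atom and three carbon atoms, with one carbon-carbon double bond and a methyl group on the saturated carbon. By the labels of the drawings, the ring runs from C4 to S6, C7 and C9 and back to C4; C4 carries the methyl group and one hydrogen, C7 carries one hydrogen, and C7-C9 is the drawn double bond. In the nitro member and the 2-furyl member alike, S6-C4 breaks, and no bond forms between atoms that were unconnected. In the same step, C9-C4 rises to a double bond, S6-C7 rises to a double bond, and C7-C9 drops to a single bond. The one group that is changed stands on C9. The nitro member has a nitro group there, bound through its nitrogen; the 2-furyl member has a furan ring, bound through the carbon next to the ring oxygen. C9 is itself a reacting atom, bonded to C4, one end of the bond that breaks. Each product is an open-chain thioaldehyde: S6 is doubly bonded to C7, C7 is joined to C9, and C9 is doubly bonded to C4, which keeps its methyl group.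

The geometries come from B3LYP-D3(BJ)/def2-SVP for both kinds of energy, the harmonic frequencies from the same level; the numbers compared are barriers at B3LYP-D3(BJ)/def2-SVP in the gas phase; which barrier is the lower is said only for gaps over 1.0 kcal/mol; either member's barrier starts from the reactant at its lowest located minimum; the free energies are for 298.15 K, each molecule taken as an ideal gas at 1 atm.

In electronic energy one finds a barrier of 20.4 kcal/mol for the nitro member and of 21.7 kcal/mol for the 2-furyl member: the nitro member has the lower one, by 1.3 kcal/mol.

The nitro member comes to a barrier of 18.9 kcal/mol in free energy, the 2-furyl member to one of 20.0 kcal/mol; the gap is 1.1 kcal/mol, and the lower barrier is the nitro member's.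

From electronic energy to free energy the nitro member's barrier moves by -1.5 kcal/mol and the 2-furyl member's by -1.7 kcal/mol; taken as the 2-furyl member's barrier less the nitro member's, the gap is +1.3 kcal/mol in electronic energy and +1.1 kcal/mol in free energy, a move of 0.2 kcal/mol.

Among 54 counted pairs that 45 reactions of the class form, the median size of a barrier's move is 0.9 kcal/mol, that of a gap's move 0.2 kcal/mol; 0.5 kcal/mol or less holds for eight of ten gaps; of the 37 pairs whose gap is called in electronic energy, the order is kept in free energy by 35, turned round by none and too close to call for 2; the count holds this pair too.

Should a further pair of this class come up, the gap in electronic energy carries over to free energy as it is, within 0.5 kcal/mol in eight cases of ten; the barriers themselves move at least twice as far: 0.9 kcal/mol in the median against 0.2 kcal/mol; how true the harmonic treatment is lies outside these numbers.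

For this pair the gap's move is 0.2 kcal/mol: within the 0.5 kcal/mol of eight in ten; the pair's order holds: the nitro member has the lower barrier in electronic energy and in free energy.

How often such an estimate holds was counted on some computed cases of the class; for further cases it may hold less often.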